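On seeing `CC(=O)N(C)[C:1]1=[CH:9][CH:8]=[CH:6][C:3](C)(C)[S:2]1>>CC(=O)N(C)[C:1](/[CH:9]=[CH:8]\[CH:6]=[C:3](C)C)=[S:2]`, the forecaster thought of a ring that would unravel into an open chain. As drawn, from left to right, this step is a six-electron ring opening of a 2H-thiopyran, in which the bond from sulfur to the saturated ring carbon breaks, to an open-chain thiocarbonyl compound with a cis middle double bond. The drawing can be read atom by atom. The ring holds six atoms: S2, C1, C9, C8, C6 and C3. C3 is the saturated carbon and carries two methyl groups, while C1 carries the amide nitrogen, which bears a methyl group and an acetyl group. In the ring, C9-C1 and C6-C8 are drawn double. S2-C3 breaks. In the open chain, S2-C1 rises to a double bond, C8-C9 rises to a double bond and C3-C6 rises to a double bond, while C9-C1 and C6-C8 drop to single bonds.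

Three questions come out of that drawing: how long S2-C3 gets at the top of the climb, how high the climb is, and where the top stands along the path. The forecaster reasoned that a large, polarizable sulfur would break its bond with a long reach. S2-C3 should then stand noticeably stretched at the transition state. The forecaster argued that the carbon-sulfur double bond would be a weak pi bond relative to the ring bond being broken. It reasoned that the opening would be close to thermoneutral in electronic energy. The forecaster concluded that the transition state would be central and neither clearly early nor clearly late. The same weak thiocarbonyl should push the barrier a little above that of the oxygen analog. The two methyl groups on C3 and the donation from the amide nitrogen should pull it down somewhat.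

The calculation starts with the path itself. The saddle point between ring and chain has a single imaginary frequency of 350i cm-1. Along the path the bonds change in one stage. The length of the breaking bond is the plainest thing to look at there. The ring begins with S2-C3 measuring 1.86 Å at the reactant end of the path, and the saddle point has S2-C3 measuring 2.53 Å at the transition state. The forecast of 2.35 Å for S2-C3 proved 0.18 Å too short.

The energy of the climb comes next. Here energies are given in electronic energy at ωB97M-V/def2-TZVP//B3LYP-D3(BJ)/def2-SVP in the gas phase and a barrier is counted from the minimum at the reactant end of the path, unless something else is named. Opening the ring takes a barrier that comes to 30.8 kcal/mol in electronic energy above the minimum at the reactant end of the path at ωB97M-V/def2-TZVP//B3LYP-D3(BJ)/def2-SVP in the gas phase. The blind forecast of 27.0 kcal/mol for the barrier in electronic energy above the minimum at the reactant end of the path at ωB97M-V/def2-TZVP//B3LYP-D3(BJ)/def2-SVP in the gas phase proved 3.8 kcal/mol too low. The open-chain thiocarbonyl compound stands at the end of the path with a reaction energy of 14.3 kcal/mol in electronic energy between the minima at the two ends of the path at ωB97M-V/def2-TZVP//B3LYP-D3(BJ)/def2-SVP in the gas phase. At this level and between these minima, the opening is more uphill than the forecaster's guess of close to thermoneutral.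

That leaves the position of the saddle point along the path, and the atoms and bonds at that point can answer it. For these, bond orders are Wiberg bond orders in the IAO basis and charges are IAO charges, at B3LYP-D3(BJ)/def2-SVP. Sulfur shows S2 with a charge of 0.13 e at the reactant end of the path and S2 with a charge of -0.14 e at the transition state. The carbon at the other end of the breaking bond shows C3 with a charge of 0.00 e at the reactant end of the path and C3 with a charge of 0.14 e at the transition state. Of the bonds drawn double in the open chain, the saddle point has S2-C1 with a bond order of 1.39, C3-C6 with a bond order of 1.39 and C8-C9 with a bond order of 1.42. Of the ring bonds drawn single in the open chain, it has C6-C8 with a bond order of 1.41 and C9-C1 with a bond order of 1.37. The breaking bond stands as S2-C3 with a bond order of 0.34. S2-C3 stands at 65% of its change in bond order. The blind forecast that the transition state would be central does not hold: this is a late transition state.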